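Student: How does `C[O:1][C:7]Cl.CC(=O)OC[SiH3:6]>>CC(=O)OC[SiH2:6][C@@H:7](Cl)[O:1]C` actually run, and which bonds change on the way?

Tutor: Let us begin with the frontier orbitals, and for that the two molecules need names. Partner A is `C[O:1][C:7]Cl`, which bears O1 and C7, and partner B is `CC(=O)OC[SiH3:6]`, which bears H6 and Si6. Partner A has the HOMO of partner A at -6.6 eV at B3LYP-D3(BJ)/def2-SVP and the LUMO of partner A at -1.6 eV at B3LYP-D3(BJ)/def2-SVP. Partner B has the HOMO of partner B at -7.8 eV at B3LYP-D3(BJ)/def2-SVP and the LUMO of partner B at -0.1 eV at B3LYP-D3(BJ)/def2-SVP. Which pairing of filled and empty orbital lies closer? The gap from the HOMO of partner B to the LUMO of partner A at B3LYP-D3(BJ)/def2-SVP, 6.2 eV, is smaller than the gap from the HOMO of partner A to the LUMO of partner B at B3LYP-D3(BJ)/def2-SVP, 6.5 eV.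

As drawn, from left to right, this step is an insertion of a singlet carbene into the Si-H bond of a hydrosilane.

Now look at the drawn structures. C7 carries the chlorine and O1, and O1 carries the methyl group. Si6 carries H6, two other hydrogens and a methylene group linked to the ester oxygen. Two bonds form, C7-Si6 and C7-H6, and one breaks, Si6-H6. That leaves us with some open questions. How long are these bonds at the transition state? How far has each come? Which partner gives electrons, and what does the bending cost?

Take the lengths. The optimised saddle point has C7-Si6 at 2.84 Å and C7-H6 at 1.20 Å and Si6-H6 at 1.93 Å at the transition state, with a single imaginary frequency of 655i cm-1. For comparison, the ends of the path have an Si6-H6 distance of 1.49 Å at the reactant end of the path, a C7-Si6 distance of 1.93 Å at the product end of the path and a C7-H6 distance of 1.10 Å.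

How far has each bond come? By bond order is meant the Wiberg bond order in the IAO basis, by charge the IAO charge, at B3LYP-D3(BJ)/def2-SVP. C7-Si6 stands at 60% of its change in bond order at the transition state, C7-H6 stands at 73% of its change in bond order and Si6-H6 stands at 74% of its change in bond order. Si6-H6 and C7-H6 are about equally far along at the transition state. Where does the saddle point lie between the two ends? On average the three forming and breaking bonds stand at 69% of their change in bond order at the transition state, and this is a late transition state. The path has a single stage.

Which partner gives electrons? Partner B has given up 0.11 e of charge at the transition state, and partner A has taken up 0.11 e of charge at the transition state. At H6 itself, compare H6 with a charge of -0.12 e at the reactant end of the path with H6 with a charge of 0.10 e at the transition state.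

Now we can turn to the energies. Here the level is ωB97M-V/def2-TZVP//B3LYP-D3(BJ)/def2-SVP in the gas phase, energies are told in electronic energy and a barrier is measured from the complex of the two partners, save where something else is named. What does it cost to bend each partner into shape? The electronic distortion energy of partner A at B3LYP-D3(BJ)/def2-SVP in the gas phase, 3.9 kcal/mol, is smaller than that of partner B, 22.9 kcal/mol. In the calculation, the 3.9 kcal/mol of electronic energy to distort partner A, the 22.9 kcal/mol of electronic energy to distort partner B and the electronic interaction energy of -18.1 kcal/mol between them add up to the barrier of 8.7 kcal/mol in electronic energy above the separated molecules at B3LYP-D3(BJ)/def2-SVP in the gas phase.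

How high is the barrier on the chosen footing? The calculation gives a 25.9 kcal/mol barrier at ωB97M-V/def2-TZVP//B3LYP-D3(BJ)/def2-SVP in the gas phase, in electronic energy, above the complex of the two partners. And where does the step end? It closes with a -53.7 kcal/mol reaction energy at ωB97M-V/def2-TZVP//B3LYP-D3(BJ)/def2-SVP in the gas phase, in electronic energy, between the minima at the two ends of the path.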